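`C[C:5](C)(/[CH:2]=[CH:3]/c1c(F)c(F)c(F)c(F)c1F)[O:1][C:6]#[N:9]`

A: Look at what surrounds the reacting atoms. C5 carries two methyl groups and O1. C6 and N9 are the cyano group on that oxygen. C2 and C3 are joined by a double bond, and C3 carries a pentafluorophenyl ring. The step as drawn is `C[C:5](C)(/[CH:2]=[CH:3]/c1c(F)c(F)c(F)c(F)c1F)[O:1][C:6]#[N:9]>>C[C:5](C)=[CH:2][C@H:3](c1c(F)c(F)c(F)c(F)c1F)[N:9]=[C:6]=[O:1]`.

B: What changes between the two sides?

A: N9-C3 forms and O1-C5 breaks. C2-C3 drops to a single bond and C6-N9 drops to a double bond, while C5-C2 rises to a double bond and C6-O1 rises to a double bond. At the transition state the reacting atoms form a ring of six atoms.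

B: The step drawn here, read from left to right, is a [3,3]-sigmatropic rearrangement of an allylic cyanate or thiocyanate to an isocyanate or isothiocyanate.

A: The forecaster reasoned that the two methyl groups on C5 should stabilise that carbon as O1 leaves. The forecaster reasoned that the pentafluorophenyl ring should make C3 a good acceptor for N9. It thought both groups would lower the barrier.

B: And the energy of the whole step?

A: The forecaster argued that an isocyanate should be much more stable than a cyanate. It reasoned that the new trisubstituted alkene should add to that gain, but it thought the lost conjugation of the ring would offset part of it. The forecaster concluded that the step should run downhill.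

B: How high is the climb in the calculation?

A: First the convention: what follows is electronic energy at ωB97M-V/def2-TZVP on geometries from B3LYP-D3(BJ)/def2-SVP in the gas phase, with each barrier counted from the reactant at its lowest located minimum, wherever nothing else is named. On the geometries optimised at B3LYP-D3(BJ)/def2-SVP, the saddle point's and those of the minima on both sides, the barrier in electronic energy above the reactant at its lowest located minimum in the gas phase comes to 9.5 kcal/mol at B3LYP-D3(BJ)/def2-SVP, 8.6 kcal/mol at B3LYP-D3(BJ)/6-31G(d), 18.6 kcal/mol at M06-2X/def2-TZVP, 17.2 kcal/mol at ωB97X-D/def2-SVP and 15.7 kcal/mol at ωB97M-V/def2-TZVP.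

B: Now the barrier against the forecast.

A: The blind forecast of 22.0 kcal/mol for the barrier in electronic energy above the reactant at its lowest located minimum at ωB97M-V/def2-TZVP//B3LYP-D3(BJ)/def2-SVP in the gas phase was 6.3 kcal/mol too high.

B: What do the other levels do beside the one that supplied the geometries?

A: Start with the triple-zeta comparison: set against B3LYP-D3(BJ)/def2-SVP, M06-2X/def2-TZVP//B3LYP-D3(BJ)/def2-SVP raises the barrier, counted from the reactant at its lowest located minimum, by 9.1 kcal/mol; both barriers are in electronic energy in the gas phase.

B: And the next one?

A: Set against B3LYP-D3(BJ)/def2-SVP, ωB97X-D/def2-SVP//B3LYP-D3(BJ)/def2-SVP raises the barrier, counted from the reactant at its lowest located minimum, by 7.7 kcal/mol; both barriers are in electronic energy in the gas phase.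

B: The remaining one?

A: Set against B3LYP-D3(BJ)/def2-SVP, B3LYP-D3(BJ)/6-31G(d)//B3LYP-D3(BJ)/def2-SVP moves the barrier, counted from the reactant at its lowest located minimum, by 0.9 kcal/mol: the two values count as about the same; both barriers are in electronic energy in the gas phase.

B: Where does the step lead?

A: The calculation gives a -20.6 kcal/mol reaction energy in electronic energy between the minima at the two ends of the path at ωB97M-V/def2-TZVP//B3LYP-D3(BJ)/def2-SVP in the gas phase. It also has a -24.6 kcal/mol reaction energy in electronic energy between the minima at the two ends of the path at B3LYP-D3(BJ)/def2-SVP in the gas phase. The step shows a -20.7 kcal/mol reaction energy in electronic energy between the reactant and the product, each at its lowest located minimum at ωB97M-V/def2-TZVP//B3LYP-D3(BJ)/def2-SVP in the gas phase.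

B: The blind forecast of -22.0 kcal/mol for the reaction energy in electronic energy between the reactant and the product, each at its lowest located minimum at ωB97M-V/def2-TZVP//B3LYP-D3(BJ)/def2-SVP in the gas phase was 1.3 kcal/mol too low, which counts as a hit.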